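`CS[C:6]1=[CH:4][C@:1]2(Cl)[C:8](=O)[O:11][C@H:3]1[CH:10]=[CH:2]2>>O=[C:8]=[O:11].CS[c:6]1[cH:3][cH:10][cH:2][c:1](Cl)[cH:4]1`

`CO[C@@:1]12[CH:2]=[CH:10][C@@H:3]([O:11][C:8]1=O)[C:6](SC)=[CH:4]2>>CO[c:1]1[cH:2][cH:10][cH:3][c:6](SC)[cH:4]1.O=[C:8]=[O:11]`

The two reactions drawn here belong to one class: read from left to right, each is a retro-Diels-Alder loss of carbon dioxide from the bicyclic adduct of a 2-pyrone and an alkyne.

The chloro member and the methoxy member share one frame: a six-membered carbon ring bridged by a lactone. The two bridgehead carbons are C1 and C3, and three two-atom bridges join them. One bridge is the lactone unit, with the carbonyl carbon C8 bonded to C1 and the ring oxygen O11 bonded to C3. The other two bridges are the double bonds C4-C6 and C2-C10. C6 carries a methylthio group and is bonded directly to C3, while C2 and C10 each carry a hydrogen. In both members two bonds break, C1-C8 and C3-O11, and no new bond forms between atoms that were apart. The lactone bridge leaves as carbon dioxide, and the six-membered ring comes out as a benzene ring. The one group that changes stands on C1: a chlorine atom in the chloro member, a methoxy group joined through its oxygen in the methoxy member. C1 is an end of the breaking bond C1-C8, so this group sits directly on a reacting atom. On the benzene ring of each product it stays on C1, with C4 between it and the methylthio-bearing C6.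

Both kinds of energy rest on the geometries computed at B3LYP-D3(BJ)/def2-SVP, and the harmonic frequencies are computed there too; the zero of both barriers is the reactant at its lowest located minimum; the barriers are given at B3LYP-D3(BJ)/def2-SVP, in the gas phase, all of them; at 1.0 kcal/mol or less a gap counts as too close to call; the zero-point-corrected energy is the electronic energy plus the zero-point energy of the harmonic vibrations.

The chloro member comes to a barrier of 16.1 kcal/mol in electronic energy, the methoxy member to one of 14.6 kcal/mol: the methoxy member has the lower barrier, by 1.5 kcal/mol.

In the zero-point-corrected energy, the chloro member has a barrier of 14.4 kcal/mol and the methoxy member one of 13.2 kcal/mol; the methoxy member's is the lower by 1.2 kcal/mol.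

From electronic energy to the zero-point-corrected energy the chloro member's barrier moves by -1.7 kcal/mol and the methoxy member's by -1.4 kcal/mol; the gap between the two, counted as the methoxy member's barrier less the chloro member's, changes from -1.5 kcal/mol to -1.2 kcal/mol, by 0.3 kcal/mol.

Across 329 counted pairs of 247 reactions in this class, the sizes of the moves have these medians: 1.7 kcal/mol for a barrier, 0.1 kcal/mol for a gap; for eight of ten gaps the move is 0.2 kcal/mol or less; taken over the 129 pairs whose gap is called in electronic energy: the same order in the zero-point-corrected energy in 123, the other order in none, too close to call in 6; this pair is one of those counted.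

With a further pair of the class in view, take the gap in electronic energy as the estimate of the gap in the zero-point-corrected energy, usually to within 0.2 kcal/mol; a barrier by itself moves by 1.7 kcal/mol in the median, at least twice as far as a gap (0.1 kcal/mol); these numbers leave aside how near the harmonic treatment comes to the truth.

This pair's gap moves by 0.3 kcal/mol, beyond the allowance of 0.2 kcal/mol; the order of the two holds, with the methoxy member the lower in electronic energy as in the zero-point-corrected energy.

How often such an estimate holds was counted on some computed cases of the class; for further cases it may hold less often.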